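The exam question: which bonds, named by their atom labels, have to be made and broken in `C=C[C:5](=[CH2:3])[C:2](C)(N)[NH2:7]>>C=C[C:5]1([NH2:7])[CH2:3][C:2]1(C)N`, and what barrier does this step have beside the others of its class?

A carbon-carbon bond forms, a carbon-nitrogen bond forms, a carbon-nitrogen bond breaks and a carbon-carbon double bond becomes a single bond: this step and the other members of its class, steps that start from one molecule, taken from two public data sets and computed anew, share this pattern of bonds. Membership goes by the changing bonds and by which of them share an atom, not by what else the molecule bears; the largest member has 10 non-hydrogen atoms.

The two bonds to make are C2-C3 and C5-N7, the one to break is C2-N7, and C5-C3 drops to a single bond. The reactant is an open-chain diene. Its inner carbon C5 is doubly bonded to the methylene carbon C3, and it also bears a vinyl group and a single bond to C2. C2 is a saturated carbon that bears a methyl group and two amino groups, and the nitrogen of one of these is N7. At the saddle point, the reacting atoms C2, C3, C5 and N7 form a ring of four atoms. The product is a cyclopropane whose new ring is made of C2, C3 and C5. In it, C5 bears the amino group of N7 and the vinyl group, C3 is a ring methylene, and C2 bears the methyl group and the other amino group.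

On geometries from B3LYP-D3(BJ)/def2-SVP throughout: electronic energies in the gas phase, with barriers from the minimum at the reactant end of the path. From M06-2X/def2-TZVP to ωB97M-V/def2-TZVP this step's barrier goes from 73.3 kcal/mol to 71.7 kcal/mol: by -1.6 kcal/mol. Among the 182 steps of its class computed alike the median move is -1.1 kcal/mol; between -2.2 kcal/mol and -0.2 kcal/mol lie eight of ten: this step lies inside that span. Take the barrier at M06-2X/def2-TZVP of a next step computed alike and add the median of its class; the barrier at ωB97M-V/def2-TZVP should lie within 1.1 kcal/mol of that: eight of ten or more of the counted steps lay inside. Taken as it is, this step's barrier at M06-2X/def2-TZVP misses the one at ωB97M-V/def2-TZVP by 1.6 kcal/mol; the sum with the median, 72.2 kcal/mol, is 0.5 kcal/mol off, within the allowance. The 182 steps counted include this step.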